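The forecaster could see the drawn structures of both molecules and of the product, the list of bonds that change, and the method to be applied; no energy, no length and no bond order was at hand. The reaction is `[NH:2]=[CH2:8].CN(C)[NH:1][CH3:7]>>CN(C)[NH:1][CH2:8][NH:2][CH3:7]`. In the naming used throughout, partner A is `[CH2:8]=[NH:2]`, which bears N2 and C8, and partner B is `[CH3:7][NH:1]N(C)C`, which bears N1 and C7. Read off the structures, N1 of partner B carries one hydrogen, the methyl carbon C7 and a dimethylamino group, while partner A is a methylene carbon C8 joined by a double bond to N2, which carries one hydrogen. In the product C8 stands between N1 and N2, and the methyl carbon C7 has moved to N2. The C8-N1 bond forms, the C7-N2 bond forms, the C7-N1 bond breaks, and C8-N2 drops to a single bond. The four reacting atoms N1, C8, N2 and C7 close a ring of four atoms at the transition state.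

From these structures the forecaster reasoned that N1 adds to C8 while the methyl group is handed across to N2 within that ring. It reasoned that the two nitrogen atoms lie too close in the ring for the methyl carbon to pass through with inversion. A methyl group was thought to be a poor migrating group in this arrangement, since it would have to keep two stretched partial bonds with weak overlap at the bridging carbon. The barrier was therefore expected to exceed that of a plain addition of a nitrogen atom to an imine carbon. The forecaster judged the effect of the dimethylamino group on N1 to be small. The forecaster argued that the reorganisation of the heavy atoms in the methyl transfer would govern the position of the saddle point, and it concluded that the transition state would be central. For the geometry, the breaking bond from the methyl carbon to N1 was expected to be clearly stretched. The new bond from N1 to C8 was expected to be somewhat tighter than that, since the forecaster thought the addition would run further than the methyl shift at the saddle point.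

The geometry comes before the energy. The optimised saddle point has a single imaginary frequency of 469i cm-1, and in this motion C7-N2 makes up 50% of the stretching of the three forming and breaking bonds in the imaginary mode, while C7-N1 makes up 46% of the stretching of the three forming and breaking bonds in the imaginary mode and C8-N1 makes up 4% of the stretching of the three forming and breaking bonds in the imaginary mode. For the bond from the hydrazine nitrogen to the methylene carbon the structure shows C8-N1 measuring 1.52 Å at the transition state, to be set beside C8-N1 measuring 1.46 Å at the product end of the path. On this distance, the blind forecast of 1.95 Å for C8-N1 at the transition state is 0.43 Å longer than the calculated value. The methyl carbon is found with C7-N1 measuring 2.03 Å, against C7-N1 measuring 1.45 Å at the reactant end of the path. The blind forecast of 2.05 Å for C7-N1 at the transition state is 0.02 Å longer than the calculated value and counts as a hit. Toward its new partner the same carbon shows C7-N2 measuring 2.34 Å.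

How far each bond has come is counted in bond orders; the bond orders are of Wiberg's kind, in the IAO basis and the charges are IAO charges, at B3LYP-D3(BJ)/def2-SVP. In that count C8-N1 has made 87% of its change in bond order at the transition state, C7-N1 has made 56% of its change in bond order and C7-N2 has made 42% of its change in bond order. Over the whole set, the three forming and breaking bonds have made 62% of their change in bond order on average. As to where the saddle point lies on the path, the blind forecast that the transition state would be central does not hold: the saddle point is late. The electron count of the two molecules also changes on the way: partner A has taken up 0.28 e of charge at the transition state, and partner B has given up 0.28 e of charge at the transition state.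

What remains is the height of the saddle point; energies are given in electronic energy at ωB97M-V/def2-TZVP//B3LYP-D3(BJ)/def2-SVP in the gas phase, unless something else is named, and a barrier is counted from the separated molecules. The calculation gives a barrier of 73.4 kcal/mol in electronic energy above the separated molecules at ωB97M-V/def2-TZVP//B3LYP-D3(BJ)/def2-SVP in the gas phase. Set against this number, the blind forecast of 55.0 kcal/mol for the barrier in electronic energy above the separated molecules at ωB97M-V/def2-TZVP//B3LYP-D3(BJ)/def2-SVP in the gas phase lies 18.4 kcal/mol under the calculated value.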